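I start with the drawing: `C/[CH:6]=[N+:8](/C)[O-:5].C[C:1]#[C:9]c1ccoc1>>C[C@@H:6]1[N:8](C)[O:5][C:9](c2ccoc2)=[C:1]1C`. C6 carries a methyl group and a hydrogen. Its neighbour N8 carries a second methyl group and a formal positive charge. O5 sits on N8 and bears the formal negative charge. On the other partner, C1 and C9 share the triple bond. C1 carries a methyl group, and C9 carries the furan ring. I pair the ends: C6 meets C1, and O5 meets C9. Two bonds form, C6-C1 and O5-C9. C6-N8 drops to a single bond, and C1-C9 drops to a double bond. The product has a five-membered ring.

The step drawn here, read from left to right, is a 1,3-dipolar cycloaddition of a nitrone to an alkyne.

How high should the barrier be? I take the forecaster's reasoning first. The forecaster reasoned that neither partner had an electron-withdrawing group. It reasoned that the frontier-orbital gap would be fairly large. The alkyne should also pay a distortion cost to bend its linear framework toward the ring. The barrier should therefore stand clearly above that of an activated terminal partner.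

What about the reaction energy? The forecaster reasoned that two pi bonds would be traded for two sigma bonds. The product would also keep an alkene conjugated with the furan ring and the ring oxygen. The forecaster concluded that the product side should lie below the reactants.

Now I need energies. The level is ωB97M-V/def2-TZVP//B3LYP-D3(BJ)/def2-SVP in the gas phase, the energies are given in electronic energy and a barrier is counted from the separated molecules, unless something else is named. The saddle point stands at a 16.7 kcal/mol barrier above the separated molecules, in electronic energy at ωB97M-V/def2-TZVP//B3LYP-D3(BJ)/def2-SVP in the gas phase. The blind forecast of 18.0 kcal/mol for the barrier in electronic energy above the separated molecules at ωB97M-V/def2-TZVP//B3LYP-D3(BJ)/def2-SVP in the gas phase turned out 1.3 kcal/mol too high, which counts as a hit.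

Which zero did I use? The separated molecules, so far. The two partners also form a complex. Taking that other starting point, the climb is a 23.0 kcal/mol barrier above the complex of the two partners, in electronic energy at ωB97M-V/def2-TZVP//B3LYP-D3(BJ)/def2-SVP in the gas phase. I check the same gap at the geometry's own level. Counted from the complex of the two partners the barrier in electronic energy at B3LYP-D3(BJ)/def2-SVP in the gas phase is 8.8 kcal/mol higher than counted from the separated molecules. The depth of the complex is no sharp number here: in a double-zeta basis close partners borrow each other's basis functions, and that lowers both the complex and the transition state by a few kcal/mol against the separated molecules.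

Next I change the method. Keeping the structures of the saddle point and of the minima on both sides as B3LYP-D3(BJ)/def2-SVP gave them, the barrier in electronic energy above the separated molecules in the gas phase is 11.1 kcal/mol at B3LYP-D3(BJ)/def2-SVP, 16.6 kcal/mol at B3LYP-D3(BJ)/def2-TZVP, 15.0 kcal/mol at PBE0-D3(BJ)/def2-TZVP, 19.4 kcal/mol at ωB97X-D/def2-TZVP and 16.7 kcal/mol at ωB97M-V/def2-TZVP. I want each shift on its own, and I begin with the basis set. With B3LYP-D3(BJ)/def2-SVP as the reference, B3LYP-D3(BJ)/def2-TZVP//B3LYP-D3(BJ)/def2-SVP gives a barrier, counted from the separated molecules, that is 5.5 kcal/mol higher, in electronic energy in the gas phase. I go on to another functional. With B3LYP-D3(BJ)/def2-SVP as the reference, PBE0-D3(BJ)/def2-TZVP//B3LYP-D3(BJ)/def2-SVP gives a barrier, counted from the separated molecules, that is 3.9 kcal/mol higher, in electronic energy in the gas phase. One more remains. With B3LYP-D3(BJ)/def2-SVP as the reference, ωB97X-D/def2-TZVP//B3LYP-D3(BJ)/def2-SVP gives a barrier, counted from the separated molecules, that is 8.3 kcal/mol higher, in electronic energy in the gas phase.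

Solvent comes last, with two continuum models for each of two solvents. Going from the gas phase to a conductor-like polarizable continuum model of toluene at B3LYP-D3(BJ)/def2-SVP, in electronic energy, raises the barrier, counted from the separated molecules, by 2.1 kcal/mol, and going from the gas phase to the SMD (solvation model based on density) continuum model of toluene at B3LYP-D3(BJ)/def2-SVP, in electronic energy, raises the barrier, counted from the separated molecules, by 3.1 kcal/mol. I take the second solvent next. Going from the gas phase to a conductor-like polarizable continuum model of acetonitrile at B3LYP-D3(BJ)/def2-SVP, in electronic energy, raises the barrier, counted from the separated molecules, by 3.7 kcal/mol, and going from the gas phase to the SMD (solvation model based on density) continuum model of acetonitrile at B3LYP-D3(BJ)/def2-SVP, in electronic energy, raises the barrier, counted from the separated molecules, by 3.9 kcal/mol.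

Where does the step lead? I find a reaction energy that comes to -46.9 kcal/mol between the separate, relaxed molecules of the two sides, in electronic energy at ωB97M-V/def2-TZVP//B3LYP-D3(BJ)/def2-SVP in the gas phase. The blind forecast of -42.0 kcal/mol for the reaction energy in electronic energy between the separate, relaxed molecules of the two sides at ωB97M-V/def2-TZVP//B3LYP-D3(BJ)/def2-SVP in the gas phase turned out 4.9 kcal/mol too high. The path ends with a reaction energy that comes to -40.5 kcal/mol between the minima at the two ends of the path, in electronic energy at ωB97M-V/def2-TZVP//B3LYP-D3(BJ)/def2-SVP in the gas phase. I also note a reaction energy that comes to -36.7 kcal/mol between the minima at the two ends of the path, in electronic energy at B3LYP-D3(BJ)/def2-SVP in the gas phase.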